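The bonds to be made and broken can all be read off the labels in `CO[C:7]1=[CH:4][CH2:6][O:2][S@@:8](=O)[CH2:5]1>>CO[C:7]([CH:4]=[CH2:6])=[CH2:5].O=[S:8]=[O:2]`. The step drawn here, read from left to right, is a retro-hetero-Diels-Alder loss of sulfur dioxide from a sultine to a diene. Two bonds have to break, C5-S8 and C6-O2. The other four bonds that change join atoms already linked in the reactant: C5-C7 rises to a double bond, C4-C6 rises to a double bond, O2-S8 rises to a double bond, and C7-C4 drops to a single bond.

Going round the six-membered ring of the reactant `CO[C:7]1=[CH:4][CH2:6][O:2][S@@:8](=O)[CH2:5]1`, C7 carries the methoxy group and is doubly bonded to C4, which bears one hydrogen. C4 is joined to the methylene carbon C6, C6 to the ring oxygen O2, O2 to the sulfur S8, S8 to the methylene carbon C5, and C5 back to C7. C7-C4 is the one carbon-carbon double bond of the ring. C5 and C6 each stand next to that double bond, so each of the two bonds that break starts at an allylic carbon, one bound to sulfur and the other to oxygen. S8 bears a further oxygen, doubly bonded and outside the ring, and it is drawn with its configuration specified, so the sultine is chiral at sulfur. The methoxy group is the only substituent on the ring carbons.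

The product side holds a new open chain, the diene `[CH2:6]=[CH:4][C:7](=[CH2:5])OC`, with methylene ends at C5 and C6 and the methoxy group on C7, and sulfur dioxide `O=[S:8]=[O:2]`, whose S8 now bears two double bonds to oxygen.

Barriers from the reactant at its lowest located minimum, in electronic energy, in the gas phase, on geometries optimised at B3LYP-D3(BJ)/def2-SVP. This step's numbers are for its exo transition state, which lies above the endo one. From M06-2X/def2-TZVP to ωB97M-V/def2-TZVP this step's barrier goes from 25.0 kcal/mol to 24.1 kcal/mol: by -0.9 kcal/mol. That move has a median of -0.1 kcal/mol in its class (82 steps computed alike) and runs from -0.9 kcal/mol to +0.4 kcal/mol in eight of ten: this step lies at the lower edge of that span. A small median move, -0.1 kcal/mol: what counts on a next step of this class computed alike is the allowance, 0.8 kcal/mol around the barrier at M06-2X/def2-TZVP with the median added: it held in eight of ten or more of these steps. For this step too the sum came within the allowance: 24.9 kcal/mol, 0.8 kcal/mol from its barrier at ωB97M-V/def2-TZVP; without the median added the miss is 0.9 kcal/mol; this step is itself among the 82 steps counted.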